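`[H]/N=[C:8](/N)[N@@H+:9](CC)[O-:4]>>[H]/N=[C:8](/N)[O:4][NH:9]CC`

As drawn, an amidine carbon bearing an imine nitrogen and an amino group is bonded to a protonated N-oxide nitrogen that carries an ethyl group, a hydrogen and an anionic oxygen. In the product that carbon is bonded to the oxygen, and the oxygen still holds the ethyl-bearing nitrogen. C8-O4 forms and N9-C8 breaks.

Which has come furthest in bond order at the transition state: the new bond from the oxide oxygen to the amidine carbon, or the old bond from that carbon to the ethyl-bearing nitrogen?

Reactant end of the path, transition state, product end: in that order, the Wiberg orders (IAO basis, at B3LYP-D3(BJ)/def2-SVP) of the bonds that change: C8-O4 0.07, 0.48, 0.97; N9-C8 0.82, 0.63, 0.01.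

Both bonds meet at the amidine carbon C8, and at the transition state C8-O4, which forms, has gone through 46% of its change in bond order, the most among the bonds that form or break, and N9-C8, which breaks, through 23%, the least.

C8-O4 makes up 66% of the stretching of the two forming and breaking bonds in the transition state's imaginary mode (534i cm-1): the largest share.

Atom by atom, the IAO charge, at B3LYP-D3(BJ)/def2-SVP, in e at the reactant end of the path, the transition state, the product end: N9 0.13, 0.00, -0.22; C8 0.33, 0.44, 0.43; O4 -0.67, -0.49, -0.31.

N9 is the nitrogen drawn with a formal positive charge, attached to the ethyl group, one hydrogen and the oxide oxygen; the largest shift toward negative charge among the labelled atoms on the way to the transition state is N9's: 0.13 e.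

O4 is the oxygen drawn with a formal negative charge, bonded in the reactant to N9 alone, and among the labelled atoms O4 has become more positive by 0.18 e on the way to the transition state, more than any other.

Of the whole shift in charge on the labelled atoms about half lies before the transition state.

For the passage of the amidine carbon from nitrogen to oxygen the calculation finds a barrier in electronic energy above the minimum at the reactant end of the path at ωB97M-V/def2-TZVP//B3LYP-D3(BJ)/def2-SVP in the gas phase that comes to 26.6 kcal/mol.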